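`COc1cccc([C:5]#[N+:7][O-:6])c1.FC(F)(F)[C:8]#[CH:1]`

Student: How do these two molecules close into a new ring, and how high is the climb?

Tutor: Begin with the ring of five atoms in which the bonds change: C5, N7 and O6 from the one molecule, C8 and C1 from the other. The reaction as drawn is `COc1cccc([C:5]#[N+:7][O-:6])c1.FC(F)(F)[C:8]#[CH:1]>>COc1cccc(-[c:5]2[n:7][o:6][cH:1][c:8]2C(F)(F)F)c1`. As drawn, from left to right, this step is a 1,3-dipolar cycloaddition of a nitrile oxide to an alkyne. Partner A is `COc1cccc([C:5]#[N+:7][O-:6])c1`, which bears C5, O6 and N7, and partner B is `[CH:1]#[C:8]C(F)(F)F`, which bears C1 and C8.

Read the drawing atom by atom. C5 is joined to N7 by a triple bond, N7 carries a formal positive charge, and O6, bonded to N7, carries a formal negative charge. C8 and C1 are joined by a triple bond too. C5 bears a benzene ring with a methoxy group, C8 bears the trifluoromethyl group, and C1 bears a hydrogen. Two bonds form, C5-C8 and O6-C1, and they close the ring.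

That leaves several questions. Do the two new bonds form in one stage, or does one come well before the other? Which of them has come further at the transition state? What happens meanwhile to N7-O6, C5-N7 and C8-C1? Which partner gives up electrons, and what does it cost to bend each partner into shape?

Start with the geometry. At the saddle point the optimised structure has C5-C8 at 2.32 Å and O6-C1 at 2.18 Å at the transition state. The product end of the path has C5-C8 at 1.44 Å at the product end of the path and O6-C1 at 1.33 Å.

How far have these bonds come in terms of bonding? Bond orders are Wiberg bond orders in the IAO basis and charges are IAO charges, at B3LYP-D3(BJ)/def2-SVP. Back at the transition state, the calculation reports C5-C8 with a bond order of 0.23 at the transition state and O6-C1 with a bond order of 0.25. On average the two forming bonds stand at 20% of their change in bond order, and the saddle point is early. Which bond has come further? At the transition state, O6-C1 and C5-C8 are about equally far along. Along the path C5-C8 and O6-C1 change together, and the path runs in one stage.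

Among the bonds already drawn, the transition state has N7-O6 with a bond order of 1.41 at the transition state, C5-N7 with a bond order of 2.12 and C8-C1 with a bond order of 2.58.

Now the flow of electrons between the molecules. Partner A has given up 0.08 e of charge at the transition state, and partner B has taken up 0.08 e of charge at the transition state.

Energies come next. What follows is electronic energy at ωB97M-V/def2-TZVP on geometries from B3LYP-D3(BJ)/def2-SVP in the gas phase, with each barrier counted from the complex of the two partners, wherever nothing else is named. Which pair of frontier orbitals lies closer? The gap from the HOMO of partner B to the LUMO of partner A at B3LYP-D3(BJ)/def2-SVP, 7.4 eV, is larger than the gap from the HOMO of partner A to the LUMO of partner B at B3LYP-D3(BJ)/def2-SVP, 6.0 eV. What does it cost to bend each partner into the shape of the transition state? The electronic distortion energy of partner A at B3LYP-D3(BJ)/def2-SVP in the gas phase, 15.8 kcal/mol, is larger than that of partner B, 8.3 kcal/mol. Once bent, the two partners meet with an electronic interaction energy of -18.0 kcal/mol between the two distorted partners at the transition state at B3LYP-D3(BJ)/def2-SVP in the gas phase.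

How high is the step? The calculation gives a barrier of 17.4 kcal/mol above the complex of the two partners, in electronic energy at ωB97M-V/def2-TZVP//B3LYP-D3(BJ)/def2-SVP in the gas phase. And where does the path end? It ends with a reaction energy of -82.0 kcal/mol between the minima at the two ends of the path, in electronic energy at ωB97M-V/def2-TZVP//B3LYP-D3(BJ)/def2-SVP in the gas phase.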